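You ask: how high is the barrier of this step, and which of its several numbers should you quote?

Look first at what is drawn: `CC[N:4](/[CH:7]=[N:8]/c1ccc(Cl)cc1)[C:9](C)=O>>CC/[N:4]=[CH:7]/[N:8](c1ccc(Cl)cc1)[C:9](C)=O`. On the left, N4 carries the ethyl group and the acetyl group, whose carbonyl carbon is C9, and it is joined to C7, a carbon bearing one hydrogen. C7 is double-bonded to N8, and N8 carries the chlorophenyl ring. On the right, N8 carries both the ring and the acetyl group, while N4 keeps the ethyl group and is double-bonded to C7.

As drawn, from left to right, this step is a 1,3-shift of an acyl group between the two nitrogens of an amidine.

C9-N4 breaks, C9-N8 forms, N4-C7 rises to a double bond and C7-N8 drops to a single bond.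

The forecaster pictured a tetrahedral C9 bonded to both nitrogens at once. It reasoned that this geometry would force poor orbital overlap. It expected the amide character at N4 to be largely given up before N8 could attack. The forecaster judged that the barrier would sit above that of simple amide rotation.

For the two ends, the forecaster reasoned that the ring on the left would conjugate with the carbon-nitrogen double bond. It argued that the acetyl group and the ring would compete at N8 in the product, and that the imine nitrogen would lose the conjugation with the ring. The forecaster concluded that the product would be less stable than the reactant.

Now for the energies. The level is ωB97M-V/def2-TZVP//B3LYP-D3(BJ)/def2-SVP in the gas phase, the energies are given in electronic energy and a barrier is counted from the reactant at its lowest located minimum, unless something else is named.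

The calculation arrives at a 41.2 kcal/mol barrier at ωB97M-V/def2-TZVP//B3LYP-D3(BJ)/def2-SVP in the gas phase, in electronic energy, above the reactant at its lowest located minimum. The blind forecast of 32.0 kcal/mol for the barrier in electronic energy above the reactant at its lowest located minimum at ωB97M-V/def2-TZVP//B3LYP-D3(BJ)/def2-SVP in the gas phase came out 9.2 kcal/mol too low.

From here we change the kind of energy, one term at a time. Zero-point energy is the vibrational energy that a molecule keeps even at absolute zero, and each structure has its own.

With that term included, the count comes to a 39.2 kcal/mol barrier at ωB97M-V/def2-TZVP//B3LYP-D3(BJ)/def2-SVP in the gas phase, in electronic energy with zero-point energy, above the reactant at its lowest located minimum. Enthalpy brings a 39.2 kcal/mol barrier at ωB97M-V/def2-TZVP//B3LYP-D3(BJ)/def2-SVP in the gas phase, in enthalpy, above the reactant at its lowest located minimum. Free energy brings a 38.9 kcal/mol barrier at ωB97M-V/def2-TZVP//B3LYP-D3(BJ)/def2-SVP in the gas phase, in free energy (harmonic, 1 atm), above the reactant at its lowest located minimum. The barrier, counted from the reactant at its lowest located minimum, falls by 2.3 kcal/mol when free energy (harmonic, 1 atm) takes the place of electronic energy at B3LYP-D3(BJ)/def2-SVP in the gas phase. Treating the low modes after Grimme gives a 39.2 kcal/mol barrier at ωB97M-V/def2-TZVP//B3LYP-D3(BJ)/def2-SVP in the gas phase, in free energy (low modes after Grimme, 1 atm), above the reactant at its lowest located minimum.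

With the other standard state, the harmonic treatment has a 38.9 kcal/mol barrier at ωB97M-V/def2-TZVP//B3LYP-D3(BJ)/def2-SVP in the gas phase, in free energy (harmonic, 1 M), above the reactant at its lowest located minimum, and the Grimme treatment has a 39.2 kcal/mol barrier at ωB97M-V/def2-TZVP//B3LYP-D3(BJ)/def2-SVP in the gas phase, in free energy (low modes after Grimme, 1 M), above the reactant at its lowest located minimum.

The count can also start from another point. Going back to electronic energy, the climb from the end of the path comes out as a 38.1 kcal/mol barrier at ωB97M-V/def2-TZVP//B3LYP-D3(BJ)/def2-SVP in the gas phase, in electronic energy, above the minimum at the reactant end of the path.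

Last, consider where the step leads. The step has a 4.7 kcal/mol reaction energy at ωB97M-V/def2-TZVP//B3LYP-D3(BJ)/def2-SVP in the gas phase, in electronic energy, between the reactant and the product, each at its lowest located minimum. The blind forecast of 3.0 kcal/mol for the reaction energy in electronic energy between the reactant and the product, each at its lowest located minimum at ωB97M-V/def2-TZVP//B3LYP-D3(BJ)/def2-SVP in the gas phase came out 1.7 kcal/mol too low, which counts as a hit. The path shows a 5.4 kcal/mol reaction energy at ωB97M-V/def2-TZVP//B3LYP-D3(BJ)/def2-SVP in the gas phase, in electronic energy, between the minima at the two ends of the path. The same path shows a 6.7 kcal/mol reaction energy at B3LYP-D3(BJ)/def2-SVP in the gas phase, in electronic energy, between the minima at the two ends of the path.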